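`C[C@H:4]1[C:3](c2ccccc2)=[CH:9][CH2:5][S:7]1(=O)=O`

The question is how high the barrier of this loss of sulfur dioxide is, and how its number depends on the kind of energy and the level of theory quoted.

The reactant is a five-membered ring with one sulfur atom. C4 carries a methyl group and is bonded to S7. C3, its neighbour, carries a phenyl group and has a double bond to C9. C5 is a methylene end, also bonded to S7, and S7 bears two oxygens. The reaction as drawn is `C[C@H:4]1[C:3](c2ccccc2)=[CH:9][CH2:5][S:7]1(=O)=O>>C/[CH:4]=[C:3](\c1ccccc1)[CH:9]=[CH2:5].O=[S:7]=O`. C4-S7 breaks and C5-S7 breaks. C4-C3 rises to a double bond, C9-C5 rises to a double bond, and C3-C9 drops to a single bond.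

The step drawn here, read from left to right, is a cheletropic loss of sulfur dioxide from a 3-sulfolene to a diene.

The forecaster reasoned that the height of the barrier would be set by the unsymmetrical but concerted loss of two bonds in one step. The forecaster reasoned that the reaction energy would hinge on a trade: two carbon-sulfur single bonds against the new carbon-carbon pi bond, the strengthened sulfur-oxygen bonding in free sulfur dioxide and the conjugation gained. It concluded that this balance would come out uphill.

Barriers are counted from the minimum at the reactant end of the path; unless something else is named they are given in electronic energy, in the gas phase, at ωB97M-V/def2-TZVP//B3LYP-D3(BJ)/def2-SVP. The calculation finds a 32.9 kcal/mol barrier in electronic energy above the minimum at the reactant end of the path at ωB97M-V/def2-TZVP//B3LYP-D3(BJ)/def2-SVP in the gas phase. The blind forecast of 34.0 kcal/mol for the barrier in electronic energy above the minimum at the reactant end of the path at ωB97M-V/def2-TZVP//B3LYP-D3(BJ)/def2-SVP in the gas phase came out 1.1 kcal/mol too high, which counts as a hit.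

This figure is one of several for the same saddle point. Next in line stands a 30.8 kcal/mol barrier in electronic energy with zero-point energy above the minimum at the reactant end of the path at ωB97M-V/def2-TZVP//B3LYP-D3(BJ)/def2-SVP in the gas phase. On the geometry side, going from electronic energy to electronic energy with zero-point energy at B3LYP-D3(BJ)/def2-SVP in the gas phase lowers the barrier, counted from the minimum at the reactant end of the path, by 2.1 kcal/mol. The step then shows a 31.2 kcal/mol barrier in enthalpy above the minimum at the reactant end of the path at ωB97M-V/def2-TZVP//B3LYP-D3(BJ)/def2-SVP in the gas phase. The matching shift is plain as well: going from electronic energy to enthalpy at B3LYP-D3(BJ)/def2-SVP in the gas phase lowers the barrier, counted from the minimum at the reactant end of the path, by 1.7 kcal/mol.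

The free energy of activation is the difference in Gibbs free energy between the saddle point and the reactant minimum. The harmonic treatment gives a 30.3 kcal/mol barrier in free energy (harmonic, 1 atm) above the minimum at the reactant end of the path at ωB97M-V/def2-TZVP//B3LYP-D3(BJ)/def2-SVP in the gas phase, and going from electronic energy to free energy (harmonic, 1 atm) at B3LYP-D3(BJ)/def2-SVP in the gas phase lowers the barrier, counted from the minimum at the reactant end of the path, by 2.6 kcal/mol. With the low modes handled by the Grimme scheme, the saddle point has a 30.3 kcal/mol barrier in free energy (low modes after Grimme, 1 atm) above the minimum at the reactant end of the path at ωB97M-V/def2-TZVP//B3LYP-D3(BJ)/def2-SVP in the gas phase. A change of standard state gives a 30.3 kcal/mol barrier in free energy (harmonic, 1 M) above the minimum at the reactant end of the path at ωB97M-V/def2-TZVP//B3LYP-D3(BJ)/def2-SVP in the gas phase. The same change with the Grimme treatment gives a 30.3 kcal/mol barrier in free energy (low modes after Grimme, 1 M) above the minimum at the reactant end of the path at ωB97M-V/def2-TZVP//B3LYP-D3(BJ)/def2-SVP in the gas phase.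

The level of theory is the remaining thing to vary, and here the structures stay as they are. Side by side, with the saddle point and the minima on both sides kept as optimised at B3LYP-D3(BJ)/def2-SVP, the barrier in electronic energy above the minimum at the reactant end of the path in the gas phase comes to 19.8 kcal/mol at B3LYP-D3(BJ)/def2-SVP, 23.0 kcal/mol at B3LYP/6-31G(d), 31.2 kcal/mol at M06-2X/def2-TZVP, 31.7 kcal/mol at PBE0-D3(BJ)/def2-TZVP and 32.9 kcal/mol at ωB97M-V/def2-TZVP. Taken singly, in electronic energy in the gas phase, the change from B3LYP-D3(BJ)/def2-SVP to B3LYP/6-31G(d)//B3LYP-D3(BJ)/def2-SVP raises the barrier, counted from the minimum at the reactant end of the path, by 3.2 kcal/mol. Likewise, in electronic energy in the gas phase, the change from B3LYP-D3(BJ)/def2-SVP to M06-2X/def2-TZVP//B3LYP-D3(BJ)/def2-SVP raises the barrier, counted from the minimum at the reactant end of the path, by 11.4 kcal/mol. In the same way, in electronic energy in the gas phase, the change from B3LYP-D3(BJ)/def2-SVP to PBE0-D3(BJ)/def2-TZVP//B3LYP-D3(BJ)/def2-SVP raises the barrier, counted from the minimum at the reactant end of the path, by 11.9 kcal/mol.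

What is left is where the step leads: to the diene `C=C/C(=C/C)c1ccccc1` and free `O=S=O`. The step has a 15.4 kcal/mol reaction energy in electronic energy between the minima at the two ends of the path at ωB97M-V/def2-TZVP//B3LYP-D3(BJ)/def2-SVP in the gas phase. It also has a 2.4 kcal/mol reaction energy in electronic energy between the minima at the two ends of the path at B3LYP-D3(BJ)/def2-SVP in the gas phase. The blind forecast of 10.0 kcal/mol for the reaction energy in electronic energy between the minima at the two ends of the path at ωB97M-V/def2-TZVP//B3LYP-D3(BJ)/def2-SVP in the gas phase came out 5.4 kcal/mol too low.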